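`O=[C:1]=[CH2:8].C[C:3]#[C:9]C(F)F`

Start with what you can read off the drawing. In the ketene, C1 carries the oxygen and is double-bonded to the methylene end C8. In the alkyne, C3 carries a methyl group, C9 carries a difluoromethyl group, and the triple bond joins them. Written out, the step is `O=[C:1]=[CH2:8].C[C:3]#[C:9]C(F)F>>C[C:3]1=[C:9](C(F)F)[C:1](=O)[CH2:8]1`. As drawn, from left to right, this step is a [2+2] cycloaddition of a ketene with an alkyne to a cyclobutenone. Which bonds are new? C8-C3 forms, and C1-C9 forms. The product holds a ring of four carbons.

Now, what would you expect from the structures alone? As drawn, C1 bonds to the carbon bearing the difluoromethyl group. The forecaster judged this the less favourable pairing, though it is probably the more favourable one. The forecaster reasoned that the difluoromethyl group would pull electron density away from C9 and make its attack on C1 harder, but was probably mistaken to single out C9, which should be the more nucleophilic end of this alkyne. A stiff alkyne would be a less willing partner than an alkene, and bending its two carbons toward each other should cost energy. The forecaster expected a barrier above that of ketene with an ordinary internal alkyne.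

And the energy of the whole step? The forecaster reasoned that the triple bond would be a high-energy starting point. A four-membered ring would have to be paid for, but the new single bonds, the ring double bond and the ketone should more than repay it. The forecaster judged that the difluoromethyl group would do little to this balance.

So how high is the barrier? Unless something else is named, an energy here is an electronic energy at ωB97M-V/def2-TZVP on geometries from B3LYP-D3(BJ)/def2-SVP in the gas phase, and a barrier is counted from the complex of the two partners. For the saddle point, the calculation arrives at a barrier in electronic energy above the complex of the two partners at ωB97M-V/def2-TZVP//B3LYP-D3(BJ)/def2-SVP in the gas phase that comes to 31.6 kcal/mol. The blind forecast of 28.0 kcal/mol for the barrier in electronic energy above the complex of the two partners at ωB97M-V/def2-TZVP//B3LYP-D3(BJ)/def2-SVP in the gas phase came out 3.6 kcal/mol too low.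

Now hold the geometries fixed and change the level. On the geometries optimised at B3LYP-D3(BJ)/def2-SVP, the saddle point's and those of the minima on both sides, the barrier in electronic energy above the complex of the two partners in the gas phase comes to 25.5 kcal/mol at B3LYP-D3(BJ)/def2-SVP, 26.4 kcal/mol at B3LYP/6-31G(d), 32.9 kcal/mol at M06-2X/def2-TZVP, 28.8 kcal/mol at ωB97X-D/def2-SVP and 31.6 kcal/mol at ωB97M-V/def2-TZVP. Take the shifts one at a time. In electronic energy in the gas phase, the change from B3LYP-D3(BJ)/def2-SVP to B3LYP/6-31G(d)//B3LYP-D3(BJ)/def2-SVP moves the barrier, counted from the complex of the two partners, by 0.9 kcal/mol, which counts as about the same. In electronic energy in the gas phase, the change from B3LYP-D3(BJ)/def2-SVP to ωB97X-D/def2-SVP//B3LYP-D3(BJ)/def2-SVP raises the barrier, counted from the complex of the two partners, by 3.3 kcal/mol. In electronic energy in the gas phase, the change from B3LYP-D3(BJ)/def2-SVP to M06-2X/def2-TZVP//B3LYP-D3(BJ)/def2-SVP raises the barrier, counted from the complex of the two partners, by 7.4 kcal/mol.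

Last comes the medium, with two continuum models for each of two solvents. Going from the gas phase to a conductor-like polarizable continuum model of toluene at B3LYP-D3(BJ)/def2-SVP, in electronic energy, lowers the barrier, counted from the complex of the two partners, by 1.6 kcal/mol. Going from the gas phase to the SMD (solvation model based on density) continuum model of toluene at B3LYP-D3(BJ)/def2-SVP, in electronic energy, lowers the barrier, counted from the complex of the two partners, by 1.6 kcal/mol. Going from the gas phase to a conductor-like polarizable continuum model of acetonitrile at B3LYP-D3(BJ)/def2-SVP, in electronic energy, lowers the barrier, counted from the complex of the two partners, by 3.2 kcal/mol. Going from the gas phase to the SMD (solvation model based on density) continuum model of acetonitrile at B3LYP-D3(BJ)/def2-SVP, in electronic energy, lowers the barrier, counted from the complex of the two partners, by 3.2 kcal/mol.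

Where does the step lead? The calculation reaches a reaction energy of -37.7 kcal/mol in electronic energy between the minima at the two ends of the path at ωB97M-V/def2-TZVP//B3LYP-D3(BJ)/def2-SVP in the gas phase. Its companion figure is a reaction energy of -39.2 kcal/mol in electronic energy between the minima at the two ends of the path at B3LYP-D3(BJ)/def2-SVP in the gas phase. The blind forecast of -45.0 kcal/mol for the reaction energy in electronic energy between the minima at the two ends of the path at ωB97M-V/def2-TZVP//B3LYP-D3(BJ)/def2-SVP in the gas phase came out 7.3 kcal/mol too low.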